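The fluoro member: `O=[C:2]=[CH:3]F.O=[N+]([O-])c1cccc([CH:9]=[O:4])c1>>O=[N+]([O-])c1cccc([C@@H:9]2[C@@H:3](F)[C:2](=O)[O:4]2)c1`

The bromo member: `O=[C:2]=[CH:3]Br.O=[N+]([O-])c1cccc([CH:9]=[O:4])c1>>O=[N+]([O-])c1cccc([C@H:9]2[C@H:3](Br)[C:2](=O)[O:4]2)c1`

The two reactions shown share their class: either one, taken from left to right as drawn, is a [2+2] cycloaddition of a ketene with a carbonyl compound to a beta-lactone.

One swap separates the two: the fluorine on C3 in the fluoro member is a bromine on C3 in the bromo member. Left-hand side, both members: two separate molecules. One is the ketene, with C2 doubly bonded to its oxygen and to C3, and C3 carrying the halogen and one hydrogen. The other is the aldehyde, a benzene ring with a nitro group in the meta position to the carbon C9, where C9 is doubly bonded to O4.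

Right-hand side, both members: one molecule, the beta-lactone, a four-membered ring. Its ring atoms run C2, C3, C9, O4 and back to C2. C2 keeps its oxygen outside the ring as a carbonyl group, and C9 now carries the nitro-substituted benzene ring and one hydrogen.

The bonds the right-hand side has and the left-hand side lacks are the same in both members: C3-C9 forms and C2-O4 forms. C3-C2 drops to a single bond. C9-O4 drops to a single bond. Nothing breaks outright as drawn.

The changed halogen sits directly on C3 on both sides, so it stands on an atom whose bonds change. On the left, that atom is the ketene's end carbon. On the right, it is the ring carbon bonded to both C2 and C9, which puts the halogen next to those two atoms.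

At neither level is a structure relaxed again: reactants and products stand as optimised at B3LYP-D3(BJ)/def2-SVP; only the level changes; the reaction energies stay electronic and in the gas phase; two reaction energies within 1.0 kcal/mol of each other are too close to call; otherwise the more negative one is named as the lower; right-hand side less left-hand side, taken between the separate, relaxed molecules of the two sides: that is either member's reaction energy.

Taken at M06-2X/def2-TZVP, the reaction energy is -40.2 kcal/mol in the fluoro member's case and -31.4 kcal/mol in the bromo member's, so that the fluoro member lies 8.8 kcal/mol lower.

For the reaction energy at ωB97M-V/def2-TZVP the calculation returns -41.6 kcal/mol for the fluoro member and -33.2 kcal/mol for the bromo member; the two differ by 8.4 kcal/mol, with the fluoro member the lower.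

Subtracting the fluoro member's reaction energy from the bromo member's gives the energy of a formal exchange: the bromo member's reaction forwards, the fluoro member's backwards.

As the level changes, the fluoro member's reaction energy shifts by -1.4 kcal/mol, the bromo member's by -1.8 kcal/mol; the difference between the two changes by 0.4 kcal/mol, from +8.8 kcal/mol to +8.4 kcal/mol.

In this class, where 461 pairs of 357 reactions are counted, one reaction energy shifts by 1.6 kcal/mol and a pair's difference by 0.3 kcal/mol (median sizes); in eight pairs out of ten the difference changes by 0.5 kcal/mol at most; ranking is possible at M06-2X/def2-TZVP for 388 pairs: at ωB97M-V/def2-TZVP the ranking comes out the same in 384, opposite in none, too close to call in 4; this pair is part of that count.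

If the pair is a new one of this class, take the difference at ωB97M-V/def2-TZVP to be its value at M06-2X/def2-TZVP: within 0.5 kcal/mol of that value eight times out of ten; of the 388 ranked pairs the ranking survives in 384; one reaction energy alone shifts by 1.6 kcal/mol in the median, at least double the 0.3 kcal/mol of a difference; whether either level is right in itself, these counts do not say.

In this pair the difference changes by 0.4 kcal/mol, within the rule's 0.5 kcal/mol; the fluoro member stays the lower member, at M06-2X/def2-TZVP and at ωB97M-V/def2-TZVP.

How often such an estimate holds was counted on some computed cases of the class; for further cases it may hold less often.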